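`C[Si](C)(C)[CH:1]=[N+:6]=[N-:2].CC(=O)[C:7]#[CH:8]`

Which bonds have to be made and which have to be broken around C1, C8, N2 and C7 in `C[Si](C)(C)[CH:1]=[N+:6]=[N-:2].CC(=O)[C:7]#[CH:8]>>CC(=O)[C:7]1=[CH:8][C@H:1]([Si](C)(C)C)[N:6]=[N:2]1`?

As drawn, from left to right, this step is a 1,3-dipolar cycloaddition of a diazo compound to an alkyne.

Two bonds form, C1-C8 and N2-C7. No bond breaks outright. C1-N6 drops to a single bond, and C8-C7, a triple bond on the left, is a double bond on the right.

What are the two molecules on the left? One is trimethylsilyldiazomethane, a chain of C1, N6 and N2 joined by double bonds, with a formal positive charge on N6 and a formal negative charge on N2. C1 carries one hydrogen and the trimethylsilyl group. The other is a ketone with an alkyne beside its carbonyl carbon: the acetyl group stands on C7, and C8 is the alkyne end with one hydrogen.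

What stands on the right? There is one neutral molecule, built on a ring of five atoms in the order C1, N6, N2, C7, C8. A double bond joins N6 and N2. C1 now has four single bonds, to hydrogen, silicon, N6 and C8, and it is a stereocentre, drawn as one configuration. The acetyl group stands on the ring at C7, beside N2.

Both levels are run on one set of geometries, from B3LYP-D3(BJ)/def2-SVP; electronic energies in the gas phase are used throughout; reaction energies are differences between the separate, relaxed molecules of the two sides.

This step's reaction energy reads -61.7 kcal/mol at B3LYP-D3(BJ)/def2-SVP and -62.6 kcal/mol at ωB97M-V/def2-TZVP; the shift is -0.9 kcal/mol.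

For this class (479 counted steps), shifts run from -4.2 kcal/mol to -0.6 kcal/mol in eight cases of ten, with a median of -2.4 kcal/mol; this step, one of those counted, lies inside that span.

For a further step of this class, take 2.4 kcal/mol off the value at B3LYP-D3(BJ)/def2-SVP, and the result estimates that step's reaction energy at ωB97M-V/def2-TZVP, give or take 1.8 kcal/mol, as far as that span reaches from the median; such a margin covers the move from one level to the other and says nothing of the error left at the second.

Worked on this step, -61.7 kcal/mol less 2.4 kcal/mol makes -64.1 kcal/mol; at ωB97M-V/def2-TZVP the calculation gives -62.6 kcal/mol, a gap of 1.5 kcal/mol, inside the margin.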